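Which bonds change between the labelled atoms in `C/[N:1]=[C:9](\CC#N)[O:2][c:6]1ccccc1>>C[N:1]([C:9](CC#N)=[O:2])[c:6]1ccccc1`, and how high is the barrier of this step?

On the left, N1 carries a methyl group and is double-bonded to C9; C9 carries a cyanomethyl group, a methylene joined to a cyano group, and is single-bonded to O2; O2 is bonded to C6, a carbon of the phenyl ring.

As drawn, from left to right, this step is a Chapman rearrangement.

The reactant is an aryl imidate with no formal charge on any atom. Its atoms N1, C9, O2 and C6 form an open chain, with N1 and C6 at the two ends and no bond between them. Read along that chain from N1, the drawn bonds are double, single, single.

Four bonds change. C6-N1 forms, and this new bond joins the two ends of the chain. C6-O2 breaks, and O2 is parted from the phenyl ring. O2-C9 rises to a double bond. C9-N1 drops to a single bond. The changes meet at two centres: C6 exchanges one partner for another, while C9 keeps the same three neighbours, N1, O2 and the methylene carbon, on both sides.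

The product is a tertiary amide, again with no formal charge: N1 now bears three carbon groups, namely the methyl group, the phenyl ring through C6, and the carbonyl carbon C9, and O2 is a carbonyl oxygen bonded to C9 alone. Reactant and product are isomers. The methyl group, the methylene group, the cyano group and the five other ring carbons stand unchanged on both sides.

In this class one molecule passes through the saddle point; level, geometries and harmonic frequencies: B3LYP-D3(BJ)/def2-SVP; an ideal gas, 298.15 K, 1 atm; barriers count from the reactant at its lowest located minimum. Added here are the changes in zero-point energy and thermal enthalpy and the entropy term, which is minus the temperature times the change in entropy. This reaction's barrier: 42.5 kcal/mol in electronic energy, 41.7 kcal/mol in free energy; the correction is -0.8 kcal/mol. 127 reactions counted for the class: a median correction of -1.0 kcal/mol, four in five between -1.7 kcal/mol and -0.5 kcal/mol; here it lies inside that range. Among these reactions a correction of -1.0 kcal/mol brought the electronic barrier to the one in free energy, within a margin of 0.7 kcal/mol, in at least four cases in five. Here: 41.5 kcal/mol with the median correction, 41.7 kcal/mol by the calculation: 0.2 kcal/mol apart, inside the margin.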